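Read from the drawn step `[H]/N=C1/C[N:2]=[CH:9][N:3]=[C:7]1C>>[H]/N=C1/C[N:2]2[CH:9]=[N:3][C:7]12C`, C7 carries a methyl group and stands next to the ring carbon that bears an imine group, N2 stands next to a methylene carbon, C9 bears one hydrogen, and N3 carries no substituent. Its class: steps of two public data sets, computed anew, in which bonds between the same elements form, break and change their order in the same pattern.

The reactant `[H]/N=C1/C[N:2]=[CH:9][N:3]=[C:7]1C` is a six-membered ring of four carbons and two nitrogens. Going round it from the imine-bearing carbon, one meets the methylene carbon, N2, C9, N3 and C7, and C7 is bonded back to the imine-bearing carbon. The ring holds two double bonds, C9-N2 and C7-N3, joined through the single bond C9-N3, so N2, C9, N3 and C7 make a chain of four atoms with alternating bond orders. N2 and C7, the two ends of that chain, are unbonded in the reactant and lie opposite each other across the ring, with C9 and N3 between them on one side and the methylene carbon and the imine-bearing carbon on the other.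

In the step, C7-N2 forms across the ring. C7-N3 drops to a single bond, C9-N3 rises to a double bond, and C9-N2 drops to a single bond. No bond breaks, and the imine group and the methylene carbon are drawn unchanged. The product `[H]/N=C1/C[N:2]2[CH:9]=[N:3][C:7]12C` is new in its two four-membered rings, which share the C7-N2 bond: one holds N2, C9, N3 and C7, and the other holds N2, C7, the imine-bearing carbon and the methylene carbon. C7 now bears its methyl group, N2, N3 and the imine-bearing carbon, all through single bonds, and N2 bears C7, C9 and the methylene carbon. At the saddle point the reacting atoms form a ring of four atoms.

Both barriers are electronic energies in the gas phase, counted from the minimum at the reactant end of the path, on geometries from B3LYP-D3(BJ)/def2-SVP. At B3LYP/def2-SVP this step's barrier is 73.2 kcal/mol, at B3LYP-D3(BJ)/def2-SVP 73.4 kcal/mol: a move by +0.2 kcal/mol. Over 33 steps of the class, computed alike, that change has a median of -0.2 kcal/mol; its middle eight tenths run from -0.5 kcal/mol to +0.1 kcal/mol: this step lies over the upper end of that span. Between B3LYP/def2-SVP and B3LYP-D3(BJ)/def2-SVP the class's median move is small, -0.2 kcal/mol: on a next step of this class computed alike it is the allowance that counts: 0.3 kcal/mol around the barrier at B3LYP/def2-SVP with the median added, as in eight of ten or more of these steps. On this step itself 73.2 kcal/mol with the median added gives 73.0 kcal/mol, 0.4 kcal/mol from the 73.4 kcal/mol at B3LYP-D3(BJ)/def2-SVP: outside that allowance; with nothing added the two barriers lie 0.2 kcal/mol apart; this step is itself among the 33 steps counted.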